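`CC(C)(C)O[C@:8]1(C)[CH:7]=[CH:3][CH2:1]1>>CC(C)(C)O/[C:8](C)=[CH:7]/[CH:3]=[CH2:1]`

`C[C@:8]1(C2OCCO2)[CH:7]=[CH:3][CH2:1]1>>C/[C:8](C1OCCO1)=[CH:7]\[CH:3]=[CH2:1]`

The two reactions drawn here belong to one class: read from left to right, each is an electrocyclic ring opening of a cyclobutene.

The core is the same in both reactions: the tert-butoxy member and the 1,3-dioxolan-2-yl member each start from a four-membered carbon ring with one double bond in it and a methyl group on the ring carbon that bears no hydrogen. That carbon is C8. Going round the ring, C8 is joined to C7, C7 is double-bonded to C3, C3 is joined to the methylene carbon C1, and C1 closes the ring back to C8. C8-C1 breaks, and no new bond forms between separate atoms. C8-C7 rises to a double bond, C3-C1 rises to a double bond, and C7-C3 drops to a single bond. Each product is an open-chain diene, with C1 as a methylene end and C8 at the other end, still carrying its methyl group and one further group.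

That further group is the one change between the two reactions. In the tert-butoxy member it is a tert-butyl group tied to C8 through an oxygen. In the 1,3-dioxolan-2-yl member it is a five-membered ring with two oxygens, tied to C8 through the carbon between those oxygens. In both, the group sits directly on an atom of the breaking bond.

For either member a barrier is the height above the reactant at its lowest located minimum; the kind of energy and the medium stay the same throughout: electronic energy, in the gas phase; which barrier is the lower is said only for gaps over 1.0 kcal/mol; the energies at both levels rest on the geometries optimised at B3LYP-D3(BJ)/def2-SVP.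

At B3LYP-D3(BJ)/def2-SVP the barrier is 24.6 kcal/mol for the tert-butoxy member and 39.6 kcal/mol for the 1,3-dioxolan-2-yl member, a gap of 15.0 kcal/mol with the tert-butoxy member as the lower.

At B3LYP-D3(BJ)/def2-TZVP one finds a barrier of 23.1 kcal/mol for the tert-butoxy member and of 37.7 kcal/mol for the 1,3-dioxolan-2-yl member: the tert-butoxy member has the lower barrier, by 14.6 kcal/mol.

The tert-butoxy member's barrier moves by -1.5 kcal/mol from B3LYP-D3(BJ)/def2-SVP to B3LYP-D3(BJ)/def2-TZVP, the 1,3-dioxolan-2-yl member's by -1.9 kcal/mol; the gap, the 1,3-dioxolan-2-yl member's barrier less the tert-butoxy member's, goes from +15.0 kcal/mol to +14.6 kcal/mol: a move of 0.4 kcal/mol.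

Over 177 counted pairs, made of 120 reactions of this class, 2.2 kcal/mol is the median size of a barrier's move and 0.1 kcal/mol that of a gap's; eight of ten gaps move by 0.4 kcal/mol or less; the order that is called at B3LYP-D3(BJ)/def2-SVP, in 110 pairs, stands at B3LYP-D3(BJ)/def2-TZVP in 98, is turned round in none and is too close to call in 12; this pair is one of those counted.

When a further pair of the class is taken up, the estimate of the gap at B3LYP-D3(BJ)/def2-TZVP is the gap at B3LYP-D3(BJ)/def2-SVP, to within 0.4 kcal/mol in eight cases of ten; a barrier by itself moves by 2.2 kcal/mol in the median, at least twice as far as a gap (0.1 kcal/mol); these numbers are on the change of level alone, not on how true either level is.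

The gap of this pair moves by 0.4 kcal/mol, which lies within the 0.4 kcal/mol that covers eight cases of ten; the pair's order holds: the tert-butoxy member has the lower barrier at B3LYP-D3(BJ)/def2-SVP and at B3LYP-D3(BJ)/def2-TZVP.

How often such an estimate holds was counted on some computed cases of the class; for further cases it may hold less often.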